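Start with what the forecaster could see: the structures, which bonds change, the level, the medium and what was asked. It saw no energy, no distance and no bond order from the calculation. The step as drawn is `C[c:3]1[n:6][n:4][n:8](-c2ccccc2-c2ccco2)[n:2]1>>C[C:3]#[N+:2][N-:8]c1ccccc1-c1ccco1.[N:6]#[N:4]`. As drawn, from left to right, this step is a loss of dinitrogen from a 2-substituted tetrazole to a nitrile imine.

Reading the drawing: the reactant holds a five-membered ring of one carbon and four nitrogens. A methyl group stands on C3. An aryl ring stands on N8, and that aryl ring carries a furan ring at its ortho position. C3-N6 breaks and N8-N4 breaks in the same step. N4 and N6 leave as dinitrogen. In the other product C3 is triply bound to N2, N2 is joined to N8, and N2 and N8 carry the formal positive and negative charges. The methyl group stays on C3 and the aryl ring stays on N8.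

The forecaster reasoned that the ring was aromatic and that both bonds were genuine sigma bonds. It reasoned that the methyl group would be a weak donor toward C3. It expected the aryl ring to delocalize the negative charge building on N8. The furan ring should mostly act as a spectator. The forecaster concluded that both substituents would lower the barrier relative to a bare ring, and it expected them to do so only modestly. The forecaster judged N8-N4 the weaker of the two bonds, and it expected the aryl ring to help that cleavage. It expected both bonds to stretch past their ring values and stop short of rupture. The forecaster concluded that the transition state would be central.

Now the calculation, beginning with the carbon-nitrogen bond. The optimised ring has a C3-N6 distance of 1.36 Å at the reactant end of the path, and then comes a C3-N6 distance of 1.76 Å at the transition state. The forecast of 1.95 Å for C3-N6 turned out 0.19 Å too long.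

On to the nitrogen-nitrogen bond, where the calculation has an N8-N4 distance of 1.33 Å at the reactant end of the path, and then an N8-N4 distance of 2.21 Å at the transition state. The forecast of 2.05 Å for N8-N4 turned out 0.16 Å too short.

Next, the energy. Here the level is ωB97M-V/def2-TZVP//B3LYP-D3(BJ)/def2-SVP in the gas phase, energies are told in electronic energy and a barrier is measured from the minimum at the reactant end of the path, save where something else is named. The path has a single stage. The barrier in electronic energy above the minimum at the reactant end of the path in the gas phase, always with the saddle point and the minima on both sides as optimised at B3LYP-D3(BJ)/def2-SVP, comes to 34.3 kcal/mol at B3LYP-D3(BJ)/def2-SVP, 32.0 kcal/mol at B3LYP-D3(BJ)/def2-TZVP, 41.4 kcal/mol at M06-2X/6-311+G(d,p), 43.5 kcal/mol at M06-2X/6-31G(d) and 43.8 kcal/mol at ωB97M-V/def2-TZVP. The blind forecast of 39.0 kcal/mol for the barrier in electronic energy above the minimum at the reactant end of the path at ωB97M-V/def2-TZVP//B3LYP-D3(BJ)/def2-SVP in the gas phase turned out 4.8 kcal/mol too low.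

The step as a whole carries a reaction energy that comes to 16.8 kcal/mol in electronic energy between the minima at the two ends of the path at ωB97M-V/def2-TZVP//B3LYP-D3(BJ)/def2-SVP in the gas phase.

Last question: how far have the bonds come at the saddle point? The bond orders are of Wiberg's kind, in the IAO basis and the charges are IAO charges, at B3LYP-D3(BJ)/def2-SVP. The calculation has a bond order of 0.56 for C3-N6 at the transition state, next to a bond order of 0.30 for N8-N4. Beside these stand a bond order of 1.90 for C3-N2 and a bond order of 2.50 for N4-N6. C3-N6 stands at 58% of its change in bond order, and N8-N4 stands at 76% of its change in bond order. On average the two breaking bonds stand at 67% of their change in bond order. The blind forecast that the transition state would be central does not hold: this is a late transition state.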